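Start at the reactant end of the path, before any bond has started to change. The step as drawn runs `O=[N+]([O-])c1ccc([C@H:8]([C:3]#[CH:5])[O:1][CH:6]=[CH2:9])cc1>>O=[N+]([O-])c1ccc([CH:8]=[C:3]=[CH:5][CH2:9][CH:6]=[O:1])cc1`. As drawn, from left to right, this step is a propargyl Claisen-type [3,3]-sigmatropic rearrangement to an allene.

What is the molecule at this end of the path? It is `[CH:5]#[C:3][C@H:8]([O:1][CH:6]=[CH2:9])c1ccc([N+](=O)[O-])cc1`, an ether with one oxygen, O1, between two carbon fragments. On one side of O1 stands C8, a stereocentre as drawn, which carries one hydrogen, a benzene ring and C3. C3 is joined by a triple bond to C5, a terminal alkyne carbon with one hydrogen. On the other side of O1 stands C6, which carries one hydrogen and a double bond to C9, a methylene end. Read along the chain, the atoms run C9, C6, O1, C8, C3, C5. That makes six atoms, and the two at the ends of this chain, C9 and C5, are unbonded in the reactant.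

What stands at the far end of the path? It is `[O:1]=[CH:6][CH2:9][CH:5]=[C:3]=[CH:8]c1ccc([N+](=O)[O-])cc1`, one molecule with an aldehyde and an allene. C6 is the aldehyde carbon, with O1 as its oxygen. C9 is a methylene carbon between C6 and C5. C5, C3 and C8 make up the allene, with C3 at its centre, and C8 still carries the benzene ring and one hydrogen.

Which bonds form and which break? One bond forms: C9-C5, which joins the methylene end to the terminal alkyne carbon. One bond breaks: O1-C8, which parts the oxygen from the carbon that bears the ring. Four further bonds change their order. C6-O1 rises to a double bond, and C8-C3 rises to a double bond. C9-C6 drops to a single bond. C3-C5, drawn triple in the reactant, is drawn double in the product.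

What does the step bear at its reacting atoms? C8 bears the benzene ring, and a nitro group stands para to C8 on that ring. C5 and C6 each bear one hydrogen, and C9 bears two. C3 and O1 bear nothing beyond their chain neighbours.

What shape do these atoms take at the saddle point? There the reacting atoms form a ring of six atoms: O1, C6, C9, C5, C3 and C8.

Counted from the minimum at the reactant end of the path, the energies are electronic, at B3LYP-D3(BJ)/def2-SVP in the gas phase; how far a bond has come is measured by the share made of its change in Wiberg bond order from end to end of the path. The step has a barrier of 22.8 kcal/mol and a reaction energy of -29.6 kcal/mol. The saddle point has C9-C5 at 2.43 Å (bond order 0.23) and O1-C8 at 1.88 Å (bond order 0.45). The 120 steps of its class, computed alike, have a median of 38% for how far the two forming and breaking bonds have come at the saddle point, and eight of ten lie between 32% and 41%; here it is 37% on the mean: this step lies inside that span. Cut in two at their median reaction energy, -24.9 kcal/mol, these steps part so: the more downhill half has its saddle points at a median of 37%, the other half at 40%: in this class the bonds have come less far at the saddle points of the more downhill steps; this step is of the more downhill half. Beside two other classes computed alike, from the most downhill on, each with its median reaction energy and the median of how far the bonds have come at its saddle points: 405 steps of the kind a 1,3-dipolar cycloaddition of a sulfine (a thiocarbonyl oxide) to an alkyne: -57.5 kcal/mol, 30%; this step's own class, 120 steps: -24.9 kcal/mol, 38%; 73 steps of the kind a 1,5-shift of an acyl group between the two oxygens of an enol ester of a 1,3-dicarbonyl compound: +0.3 kcal/mol, 50%. On a next step of this step's class allow for 6 points to either side of the class's median: eight of ten or more of its steps lie within that; less far the more downhill that next step is. At the more reliable ωB97M-V/def2-TZVP the median reaction energy for the 1,3-dipolar cycloaddition of a sulfine to an alkyne would be about -50 kcal/mol in place of -57.5 kcal/mol.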